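Bonds to make and break in `N#C[C:5]1=[C:6](C#N)[C@:4]2(c3cccc(F)c3)[CH:9]=[CH:3][C@H:2]1[CH2:11][CH2:8]2>>N#C[c:5]1[c:6](C#N)[c:4](-c2cccc(F)c2)[cH:9][cH:3][cH:2]1.[CH2:11]=[CH2:8]`: none to make, and two to break, C4-C8 and C2-C11. The step drawn here, read from left to right, is a retro-Diels-Alder loss of an alkene from a bicyclooctadiene to an arene.

Now the reactant, atom by atom. C4 and C2 are the bridgeheads, and three two-carbon bridges join them: C6 and C5, doubly bonded to each other; C9 and C3, also doubly bonded to each other; and the saturated pair C8 and C11, with C8 on C4 and C11 on C2. Any two of these bridges close a six-membered ring through the bridgeheads. C4 is quaternary: it holds C6, C9, C8 and a meta-fluorophenyl group. C2 holds C5, C3, C11 and one hydrogen. C5 and C6 each bear a cyano group, with C6 bonded to C4 and C5 bonded to C2. C9 and C3 each bear one hydrogen, and C8 and C11 are methylene carbons.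

With C4-C8 and C2-C11 broken, the saturated bridge leaves as one unit: C11-C8 rises to a double bond, giving ethene. In the ring that stays, C4-C6, C4-C9, C5-C2 and C2-C3 gain double-bond character, while C6-C5 and C3-C9, double in the reactant, become bonds of the arene. New in the product is a benzene ring made of C2, C3, C9, C4, C6 and C5, with its two cyano groups on neighbouring C5 and C6, the meta-fluorophenyl group on C4, and one hydrogen each on C9, C3 and C2.

Counted from the reactant at its lowest located minimum: electronic energies, gas phase, geometries from B3LYP-D3(BJ)/def2-SVP throughout. The barrier of this step: 28.4 kcal/mol at B3LYP-D3(BJ)/def2-SVP; 25.9 kcal/mol at B3LYP-D3(BJ)/def2-TZVP; the move, -2.5 kcal/mol. In its class, 111 steps computed alike, the same change comes to -2.5 kcal/mol in the median and to between -2.8 kcal/mol and -2.1 kcal/mol in eight of ten: this step lies inside that span. Add the class's median to a barrier at B3LYP-D3(BJ)/def2-SVP: in eight of ten or more of these steps the sum lay within 0.4 kcal/mol of the barrier at B3LYP-D3(BJ)/def2-TZVP; on a next step of the class allow for as much. For this step too the sum came within the allowance: 25.9 kcal/mol, 0.0 kcal/mol from its barrier at B3LYP-D3(BJ)/def2-TZVP; without the median added the miss is 2.5 kcal/mol; this step is itself among the 111 steps counted. With the geometries unchanged, a better level, ωB97M-V/def2-TZVP, gives this step a barrier of 35.3 kcal/mol.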